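`O=C1C[C@H:3]([C:2]([NH:5][c:1]2sc(-c3ccc([N+](=O)[O-])cc3)n[n:4]2)=[O:7])CN1c1ccccc1`

A: A ring stands on each end of the amide. On the nitrogen side, C1 belongs to a five-membered thiadiazole ring, with sulfur and N4 as its neighbours in that ring, and the far end of this ring carries a phenyl ring with a nitro group opposite the attachment. On the carbonyl side, C3 belongs to a five-membered lactam ring, which has a phenyl group on its own nitrogen. Here is the molecule: `O=C1C[C@H:3]([C:2]([NH:5][c:1]2sc(-c3ccc([N+](=O)[O-])cc3)n[n:4]2)=[O:7])CN1c1ccccc1`.

B: What turns here?

A: What happens here is a rotation around the bond from carbon to nitrogen in an N-aryl amide.

B: Where do the geometries and energies come from?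

A: The origin of both geometries and energies is a neural network potential named OrbMol v2. N5 holds H5 and C1, while C2 holds O7 and C3.

B: Which group faces O7 at each end, and how do the groups on N5 get past it?

A: At the outset C1 stands on the side of O7, and at the finish H5 does. At the top both groups on N5 lean toward O7, one on each face of the carbonyl plane.

B: How do the torsions run?

A: The torsion O7-C2-N5-H5 runs from about 180° through 69° at the top to about 0°. The torsion O7-C2-N5-C1 reads -64° at the top, against about 0° at the outset and about 160° at the finish.

B: Do the bonds at C2 change length along the way?

A: C2-N5 stands at 1.45 Å at the top, against 1.37 Å at the outset and 1.39 Å at the finish. C2-O7 moves from 1.21 Å through 1.19 Å at the top to 1.21 Å.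

B: Does N5 keep its three bonds in one plane?

A: The angle sum at N5 moves from 360° through about 345° at the top to 356°.

B: What stands behind those values?

A: OrbMol v2 mimics ωB97M-V with def2-TZVPD.

B: Do the rings on either end stay still during the turn?

A: A turn about N5-C1 comes with the motion, and the group joined through C2-C3 turns as well. The twist about N5-C1 (zero when flat) goes from about 0° at the outset to about 25° at the top and to about 65° at the finish.

B: What does the crossing cost?

A: The scale is gas-phase electronic energy, from the first minimum, save where noted. The path crosses a saddle point 13.7 kcal/mol above the start in electronic energy and costs 14.3 kcal/mol as the free energy of activation at 298 K and one atmosphere (Grimme's treatment of low modes). The barrier rests on one initial conformer.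

B: How do the two ends compare?

A: The second minimum sits 3.6 kcal/mol above the first in electronic energy. In free energy at 298 K, end minus start is 4.4 kcal/mol. The same saddle leaves 10.1 kcal/mol in electronic energy for the reverse step.

B: Is this the only way for the bond to turn?

A: Just one of the two ways over the top was computed.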